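Which bonds change between which atoms in the step `C/[N:7]=[CH:9]\C.C=[CH:8][CH2:6][NH2:5]>>[NH:5]=[CH2:6].C=[CH:8][CH:9](C)[NH:7]C`, and what does its barrier come to? On the imine `C/[CH:9]=[N:7]\C`, the carbon C9 carries a methyl group and one hydrogen, and the nitrogen N7, joined to C9 by a double bond, carries a methyl group. In allylamine `C=[CH:8][CH2:6][NH2:5]`, the nitrogen N5 carries two hydrogens, one of them H5, and a single bond to the methylene carbon C6. C6 is joined by a single bond to C8, the inner carbon of a vinyl group; C8 carries one hydrogen and a double bond to the terminal methylene. Neither molecule holds a ring or a formal charge. The steps of its class are taken from two public data sets and computed anew: those in which the same pattern of bonds between the same elements forms, breaks and changes in order.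

Two bonds form, C8-C9 and H5-N7, and two bonds break, C6-C8 and N5-H5. C6-N5 rises to a double bond. C9-N7 drops to a single bond. Hydrogen H5 leaves N5 and ends on N7. The vinyl group leaves C6 and ends on C9, attached through C8 on both sides of the reaction. At the saddle point the reacting atoms form a ring of six atoms: C8, C9, N7, H5, N5 and C6. The methyl groups on C9 and N7 and the double bond of the vinyl group stand in the products as drawn in the reactants. New in methanimine `[CH2:6]=[NH:5]` is the double bond between C6 and N5, with two hydrogens on C6 and one on N5. New in the amine `C=[CH:8][CH:9](C)[NH:7]C` is the carbon-carbon bond at C9, which now carries methyl, hydrogen, vinyl and N7, while N7 carries methyl, the former H5 and C9.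

On geometries from B3LYP-D3(BJ)/def2-SVP throughout: electronic energies in the gas phase, with barriers from the separated molecules. From M06-2X/def2-TZVP to ωB97M-V/def2-TZVP this step's barrier goes from 66.5 kcal/mol to 69.1 kcal/mol: by +2.6 kcal/mol. In its class, 88 steps computed alike, the same change comes to +1.9 kcal/mol in the median and to between +0.4 kcal/mol and +2.6 kcal/mol in eight of ten: this step lies at the upper edge of that span. The barrier at M06-2X/def2-TZVP with the class's median added came within 1.5 kcal/mol of the barrier at ωB97M-V/def2-TZVP in eight of ten or more of these steps: allow for as much on a next step of the class. For this step the sum is 68.4 kcal/mol and the barrier at ωB97M-V/def2-TZVP 69.1 kcal/mol: 0.7 kcal/mol apart, within the allowance; with nothing added the two barriers lie 2.6 kcal/mol apart; this step is one of the 88 steps counted.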